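`C[C:1]1([C:2](=O)c2ncco2)[CH:4]=[CH:3][CH:8]=[CH:7]1`

The reactant is built on a cyclopentadiene ring of five carbons, and one ring carbon is quaternary. That carbon, C1, bears a methyl group and an acyl group whose carbonyl carbon, C2, also carries an oxazole ring. C1 has two ring neighbours, C4 and C7. C4 is double-bonded to C3 and C7 is double-bonded to C8, while C3 and C8 are joined by a single bond. The step as drawn is `C[C:1]1([C:2](=O)c2ncco2)[CH:4]=[CH:3][CH:8]=[CH:7]1>>C[C:1]1=[CH:7][CH:8]=[CH:3][C@H:4]1[C:2](=O)c1ncco1`. As drawn, from left to right, this step is a [1,5]-sigmatropic shift of an acyl group around a cyclopentadiene ring.

Reading across the arrow, C2-C4 forms and C2-C1 breaks. In the ring, C1-C7 rises to a double bond and C3-C8 rises to a double bond, while C4-C3 drops to a single bond and C8-C7 drops to a single bond. The methyl group stays on C1, and C4 now bears the acyl group and one hydrogen.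

From these structures the forecaster reasoned that the carbonyl carbon could bridge C1 and C4. A single smooth stage through one transition state would be expected, with no intermediate on the way. The forecaster pictured C2 roughly equidistant from C1 and C4 at the saddle point. It expected the departing bond and the forming bond to change together, with neither leading the other. The forecaster judged that the bridging arrangement would keep the transition state central. It thought that an acyl group would migrate readily, and it expected the oxazole ring on the carbonyl to lower the barrier further.

What follows is electronic energy at B3LYP-D3(BJ)/def2-SVP in the gas phase, with each barrier counted from the minimum at the reactant end of the path, wherever nothing else is named. Charges are IAO charges and bond orders are Wiberg bond orders in the IAO basis.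

Attention goes to C2-C4 and C2-C1, the two bonds at the migrating carbon. At 1% of the stretch of the path in which the bonds change, the electronic energy at B3LYP-D3(BJ)/def2-SVP in the gas phase is 6.1 kcal/mol above the minimum at the reactant end of the path, with C2-C4 at 2.30 Å (bond order 0.07), C2-C1 at 1.56 Å (0.88).

Where along this stretch does the transition state lie? The transition state comes at 49% of the stretch of the path in which the bonds change. The blind forecast that the transition state would be central holds: early or late is judged here by the bond orders: on average the two forming and breaking bonds have come 48% of their way at the transition state (early under 40%, late over 60%), which makes it central; the place on the way, in per cent of the stretch, is a second measure.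

Do the forming and the breaking bond change together or one after the other? At the transition state, C2-C4 and C2-C1 are about equally far along. C2-C4 is half changed at 49% of the stretch of the path in which the bonds change, and C2-C1 is half changed at 50% of that stretch. As for the sequence, the blind forecast that the two bonds would change together along the path is left without a verdict here.

How high is the saddle point? The calculation gives a 21.2 kcal/mol barrier in electronic energy above the minimum at the reactant end of the path at ωB97M-V/def2-TZVP//B3LYP-D3(BJ)/def2-SVP in the gas phase. Beside it stands a 20.3 kcal/mol barrier in electronic energy above the minimum at the reactant end of the path at B3LYP-D3(BJ)/def2-SVP in the gas phase. The blind forecast of 22.0 kcal/mol for the barrier in electronic energy above the minimum at the reactant end of the path at B3LYP-D3(BJ)/def2-SVP in the gas phase proved 1.7 kcal/mol too high, which counts as a hit. On the form of the profile, the blind forecast that the path would run in one stage holds: the path runs in one stage.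

Beyond the saddle point, the bond to look at is C2-C1. At 76% of the stretch of the path in which the bonds change, the electronic energy at B3LYP-D3(BJ)/def2-SVP in the gas phase is 7.5 kcal/mol above the minimum at the reactant end of the path, with C2-C4 at 1.57 Å (bond order 0.87), C2-C1 at 2.17 Å (0.11). The point at 76% of that stretch is not the path's end: its energy stands 11.3 kcal/mol above the minimum at the product end of the path. The step carries a -3.8 kcal/mol reaction energy in electronic energy between the minima at the two ends of the path at B3LYP-D3(BJ)/def2-SVP in the gas phase.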